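I start at the reactant end, with every bond still as drawn. The reactant is `C[C@H]1[CH2:2][N@@H+:8]1/[N:9]=[C:3](/[O-])O`. I see a three-membered ring made of N8, C2 and the carbon that carries the methyl group. N8 holds a formal positive charge, the hydrogen H8, and the outside nitrogen N9. N9 is drawn with a double bond to C3, and C3 carries a hydroxyl group and a negatively charged oxygen.

Now the product, `CC([CH3:2])/[N:8]=[N:9]\[C:3](=O)O`. The ring is gone. C2 has become a methyl group and H8 sits on it. I list what must happen. C2-N8 breaks. N8-H8 breaks. C2-H8 forms. In the drawing, N9-N8 rises to a double bond, C3-N9 drops to a single bond, and the bond from C3 to the negatively charged oxygen rises to a double bond. The three atoms C2, N8 and H8 make the small ring in which the hydrogen travels.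

My questions are these. Does the ring open while the hydrogen moves, or in a separate stretch? Do the two bonds to H8 trade places in one motion? Where on the path does the transition state lie, and how high is it?

I need conventions. For the bonds, the charges are IAO charges and the bond orders are of Wiberg's kind, in the IAO basis. For the energies, unless something else is named, an energy here is an electronic energy at B3LYP-D3(BJ)/def2-SVP in the gas phase, and a barrier is counted from the minimum at the reactant end of the path.

I look at the ring bond and at the position of H8 near the start of the stretch. There, 2% into the stretch of the path in which the bonds change, the electronic energy at B3LYP-D3(BJ)/def2-SVP in the gas phase stands at 7.8 kcal/mol above the minimum at the reactant end of the path; C2-H8 is 2.20 Å long (bond order 0.00), N8-H8 is 1.02 Å long (0.88), C2-N8 is 1.70 Å long (0.73).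

Next I ask about the sequence of the ring bond and the hydrogen. The calculation finds that along the path C2-N8 changes before C2-H8. I commit to that and turn to the overall form of the path: the path runs in two stages through a single transition state, with no minimum between them.

Now the two bonds to H8. One is given up at nitrogen, the other is made at carbon. How do they relate? In the computed path, along the path N8-H8 and C2-H8 change together.

Where is the top? I find that the transition state lies at 76% of the stretch of the path in which the bonds change. How high is it? The path itself has a 23.9 kcal/mol barrier in electronic energy above the minimum at the reactant end of the path at B3LYP-D3(BJ)/def2-SVP in the gas phase. A single-point energy on the same geometries yields a 33.2 kcal/mol barrier in electronic energy above the minimum at the reactant end of the path at ωB97M-V/def2-TZVP//B3LYP-D3(BJ)/def2-SVP in the gas phase.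

What remains is the product end. I want to see where H8 has settled and what is left between C2 and N8. Close to the end of the stretch, 97% into the stretch of the path in which the bonds change, the electronic energy at B3LYP-D3(BJ)/def2-SVP in the gas phase stands at 11.4 kcal/mol below the minimum at the reactant end of the path; C2-H8 is 1.11 Å long (bond order 0.89), N8-H8 is 1.81 Å long (0.05), C2-N8 is 2.16 Å long (0.06).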